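The methoxy member is `CO[C@:5]12[CH:4]=[CH:2][C@H:3]([O:1][C:8]1=O)[CH:7]=[C:9]2c1cccs1>>CO[c:5]1[cH:4][cH:2][cH:3][cH:7][c:9]1-c1cccs1.O=[C:8]=[O:1]`, and the chloro member is `O=[C:8]1[O:1][C@H:3]2[CH:2]=[CH:4][C@:5]1(Cl)[C:9](c1cccs1)=[CH:7]2>>O=[C:8]=[O:1].Cl[c:5]1[cH:4][cH:2][cH:3][cH:7][c:9]1-c1cccs1`. The two reactions shown share their class: either one, taken from left to right as drawn, is a retro-Diels-Alder loss of carbon dioxide from the bicyclic adduct of a 2-pyrone and an alkyne.

The methoxy member and the chloro member share one labelled skeleton and one set of bond changes. On the left-hand side of each stands a single bicyclic molecule: a six-membered carbon ring of C5, C4, C2, C3, C7 and C9, with double bonds C4-C2 and C9-C7, bridged between C5 and C3 by the two-atom lactone unit of C8 and O1, where C8 carries the carbonyl oxygen. C9 bears a thienyl group. On the right-hand side stand two molecules: carbon dioxide, made of C8, O1 and the carbonyl oxygen, and a benzene ring built from the six carbons of the carbon ring, with the thienyl group on C9. Two bonds are gone: C5-C8 and C3-O1. No bond appears between atoms that are unbonded on the left-hand side. The O1-C8 bond rises to a double bond. C4-C2 and C9-C7, drawn as double bonds on the left-hand side, become bonds of the benzene ring, in which C5-C4, C5-C9, C2-C3 and C3-C7 gain double-bond character. The one changed group is the substituent on C5: methoxy in the methoxy member, chlorine in the chloro member. On the left-hand side it sits on the bridgehead C5, an atom of the breaking bond C5-C8. On the right-hand side it sits on the same atom, now a carbon of the benzene ring, next to C9.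

The four reaction energies are electronic energies, computed at B3LYP-D3(BJ)/def2-SVP; both reaction energies are defined alike: the difference between the separate, relaxed molecules of the two sides, with the left-hand side subtracted; structures are not part of the comparison: reactants and products are the gas-phase ones in both media; two reaction energies within 1.0 kcal/mol of each other are too close to call; otherwise the more negative one is named as the lower. The reaction energies in the gas phase are -51.6 kcal/mol (the methoxy member) and -51.2 kcal/mol (the chloro member), 0.4 kcal/mol from each other: no lower member is named. The methoxy member's reaction energy in a conductor-like polarizable continuum model of acetonitrile amounts to -50.8 kcal/mol, the chloro member's to -47.9 kcal/mol: the methoxy member is lower in reaction energy by 2.9 kcal/mol. The difference, the chloro member's reaction energy less the methoxy member's, is what a formal exchange would cost or give: the chloro member's reaction forwards together with the methoxy member's backwards. Between the gas phase and the conductor-like model of acetonitrile the shifts in reaction energy are +0.8 kcal/mol for the methoxy member, +3.3 kcal/mol for the chloro member; the difference between the two changes by 2.5 kcal/mol, from +0.4 kcal/mol to +2.9 kcal/mol. The count for this class covers 326 pairs built from 245 reactions: this change of medium shifts a reaction energy by 3.1 kcal/mol and the difference within a pair by 0.3 kcal/mol, median sizes; in eight pairs out of ten the difference changes by at most 0.5 kcal/mol; ranking is possible in the gas phase for 247 pairs: in the conductor-like model of acetonitrile the ranking comes out the same in 234, opposite in none, too close to call in 13; the pairs counted for the class include this pair. Given a further pair from this class, the difference in the gas phase serves as the estimate in the conductor-like model of acetonitrile, to within 0.5 kcal/mol eight times out of ten; the lower member stays the lower in 234 of 247 pairs that can be ranked; for a single reaction energy the median shift is 3.1 kcal/mol: at least twice a difference's 0.3 kcal/mol; the counts compare one setting with the other and give no verdict on the continuum model. For this pair the rule is off by 2.5 kcal/mol, a miss outside the 0.5 kcal/mol that covers eight pairs in ten; the call is too close in the gas phase; in the conductor-like model of acetonitrile the lower reaction energy belongs to the methoxy member.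

How often such an estimate holds was counted on some computed cases of the class; for further cases it may hold less often.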